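Let us start with what stands on the board, `O=[C:8]([CH2:9]O)[CH2:3][CH2:1][OH:6]`. The carbonyl carbon C8 carries two carbon arms. One arm is C9, a methylene that bears a hydroxyl group. The other arm is the methylene C3, then the methylene C1, then the hydroxyl oxygen O6 with its hydrogen H6. Now we count around: H6, O6, C1, C3, C8, C9. If H6 reaches across to C9, those atoms close a loop, and at the saddle point the reacting atoms form a ring of six.

The whole step is `O=[C:8]([CH2:9]O)[CH2:3][CH2:1][OH:6]>>O=[C:8]=[CH2:3].O[CH3:9].[O:6]=[CH2:1]`. We follow the bonds around that loop. O6-H6 breaks and C9-H6 forms, which hands the hydrogen to the hydroxymethyl carbon. C8-C9 breaks, so C9 leaves with its hydroxyl group as `CO`. C1-C3 breaks as well, and the chain comes apart between its two methylenes. O6-C1 rises to a double bond, which gives `C=O`. C3-C8 rises to a double bond, and what remains of the ketone is `C=C=O`. One molecule goes in, three come out.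

Three bonds break and one forms, so we need an energy for the pass. Our convention is this: what follows is electronic energy at B3LYP-D3(BJ)/def2-SVP in the gas phase wherever nothing else is named, with each barrier counted from the minimum at the reactant end of the path. The saddle point and the minima on both sides were optimised at B3LYP-D3(BJ)/def2-SVP; the two other levels we have are single points on those structures. How high is the barrier, and by how many kcal/mol does the number differ between these levels for this one saddle point?

We take the shifts before the barriers themselves. For the M06-2X single points, in electronic energy in the gas phase, the change from B3LYP-D3(BJ)/def2-SVP to M06-2X/def2-TZVP//B3LYP-D3(BJ)/def2-SVP raises the barrier, counted from the minimum at the reactant end of the path, by 6.1 kcal/mol. For the ωB97M-V single points, in electronic energy in the gas phase, the change from B3LYP-D3(BJ)/def2-SVP to ωB97M-V/def2-TZVP//B3LYP-D3(BJ)/def2-SVP raises the barrier, counted from the minimum at the reactant end of the path, by 6.2 kcal/mol.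

Now the barriers, in the same order of levels: with the saddle point and the minima on both sides kept as optimised at B3LYP-D3(BJ)/def2-SVP, the barrier in electronic energy above the minimum at the reactant end of the path in the gas phase comes to 89.6 kcal/mol at B3LYP-D3(BJ)/def2-SVP, 95.7 kcal/mol at M06-2X/def2-TZVP and 95.9 kcal/mol at ωB97M-V/def2-TZVP.

That leaves the other end of the path, where the three fragments sit. At the geometry's own level we find a reaction energy in electronic energy between the minima at the two ends of the path at B3LYP-D3(BJ)/def2-SVP in the gas phase that comes to 38.2 kcal/mol. The next level in our order yields a reaction energy in electronic energy between the minima at the two ends of the path at M06-2X/def2-TZVP//B3LYP-D3(BJ)/def2-SVP in the gas phase that comes to 41.7 kcal/mol. The remaining single points give a reaction energy in electronic energy between the minima at the two ends of the path at ωB97M-V/def2-TZVP//B3LYP-D3(BJ)/def2-SVP in the gas phase that comes to 41.4 kcal/mol.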